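`CO[c:1]1o[cH:8][cH:2][cH:6]1.FC(F)C[CH:5]=[O:7]`

I read the drawing. One molecule is a five-membered ring with one ring oxygen. C1 carries the methoxy group and is bonded to that ring oxygen. C8 is the other ring carbon on the oxygen, and it bears a hydrogen. C6 is bonded to C1, C2 is bonded to C8, and C2 and C6 are bonded to each other. The other molecule is an aldehyde. C5 is its carbonyl carbon, doubly bonded to O7, and it carries a hydrogen and a methylene end that leads to the difluoromethyl group.

Here is the step: `CO[c:1]1o[cH:8][cH:2][cH:6]1.FC(F)C[CH:5]=[O:7]>>CO[C@:1]12O[C@H:8]([CH:2]=[CH:6]1)[C@H:5](CC(F)F)[O:7]2`.

As drawn, from left to right, this step is a hetero-Diels-Alder reaction of a diene with a heterodienophile.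

I go through the bonds. C8-C5 forms. C1-O7 forms. C5-O7 drops to a single bond. C8-C2 drops to a single bond. C6-C1 drops to a single bond. C2-C6 rises to a double bond. In the product, C1 bears three oxygens: the methoxy oxygen, the old ring oxygen and O7. C5 is bonded to C8 and O7, and it keeps its side chain. At the saddle point the reacting atoms form a ring of six atoms, and the shape is endo.

I take the saddle point and the minima on both sides as optimised at B3LYP-D3(BJ)/def2-SVP. Every other level is a single point on those geometries. What does the dispersion term do to this barrier? What does going to PBE0-D3(BJ)/def2-TZVP do to it? How high is the barrier at each level?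

I fix the convention now: unless the sentence names something else, read every energy as electronic energy at B3LYP-D3(BJ)/def2-SVP in the gas phase and every barrier as measured from the separated molecules.

I start with the shifts, and with the dispersion term. At B3LYP-D3(BJ)/def2-SVP, in electronic energy, the D3(BJ) dispersion term lowers the barrier, counted from the separated molecules, by 6.7 kcal/mol. I keep the geometries and turn to the other level. In electronic energy in the gas phase, the change from B3LYP-D3(BJ)/def2-SVP to PBE0-D3(BJ)/def2-TZVP//B3LYP-D3(BJ)/def2-SVP moves the barrier, counted from the separated molecules, by 0.5 kcal/mol: the two values count as about the same.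

With both shifts written down, I go to the barriers themselves. On the geometries optimised at B3LYP-D3(BJ)/def2-SVP, the saddle point's and those of the minima on both sides, the barrier in electronic energy above the separated molecules in the gas phase comes to 10.4 kcal/mol at B3LYP-D3(BJ)/def2-SVP, 17.1 kcal/mol at B3LYP/def2-SVP and 9.9 kcal/mol at PBE0-D3(BJ)/def2-TZVP.

Now the two ends of the step: the two starting molecules and the product with its two new bonds. What does the reaction energy come to at each level? I begin with a -3.8 kcal/mol reaction energy at B3LYP-D3(BJ)/def2-SVP in the gas phase, in electronic energy, between the separate, relaxed molecules of the two sides. Then I write down a 2.8 kcal/mol reaction energy at B3LYP/def2-SVP//B3LYP-D3(BJ)/def2-SVP in the gas phase, in electronic energy, between the separate, relaxed molecules of the two sides. Last comes a -7.9 kcal/mol reaction energy at PBE0-D3(BJ)/def2-TZVP//B3LYP-D3(BJ)/def2-SVP in the gas phase, in electronic energy, between the separate, relaxed molecules of the two sides.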